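Notes on one step, for later. The forecaster could see the structures, the bonds that change, the level and the medium, and it saw no number of the calculation. The step as drawn:

`c1cccc(c1OC)CCCCc1[c:2]([O-:1])oc2c(c1=O)cccc2.C[CH2:4][Br:7]>>c1c(c(ccc1)CCCCc1c(c2ccccc2o[c:2]1[O:1][CH2:4]C)=O)OC.[Br-:7]`

In kind, the step is a halide displacement at carbon by an aryloxide.

The substrate is an anion: O1 carries the formal negative charge and sits on C2, which is bonded to the ring oxygen. The neighbouring ring carbon bears a four-carbon chain ending in a methoxyphenyl group. The bromoethane has Br7 on its methylene carbon C4. In the product O1-C4 is a new bond, C4-Br7 is lost and bromide stands alone.

The forecaster pictured a backside attack by O1 at the primary carbon C4, with bromide leaving from the opposite side. The forecaster reasoned that the anion was a weak nucleophile for an oxyanion, and that its charge was shared across O1, the ring carbon with the butyl chain and the far carbonyl oxygen. It reasoned that much of this sharing would be given up as O1 bonded to C4, so the intrinsic barrier should be clearly higher than for a localised alkoxide. The forecaster thought the methyl group on C4 would add a small penalty on backside approach. The forecaster guessed one figure for the barrier from a carboxylate-like nucleophile and a primary bromide. The forecaster expected a somewhat late transition state, since the stabilised anion should give a step close to thermoneutral. It expected C4-Br7 to be clearly stretched, and O1-C4 should stand well above its final length in the product.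

Now the calculation. A neural network potential named OrbMol v2 provided energies and structures. Energies are gas-phase electronic energy, measured from the complex of the two partners, where nothing else is named. This step has a 20.1 kcal/mol barrier. The blind forecast of 20.0 kcal/mol for the barrier was 0.1 kcal/mol too low. The path was followed from a single initial conformer.

On to the geometry. GFN2-xTB gave charges and Wiberg bond orders. The saddle point carries a bond order of 0.33 for O1-C4 at the saddle point, a bond order of 0.49 for C4-Br7 and a bond order of 1.38 for C2-O1.

For the carbon-bromine bond, the optimised structures have C4-Br7 of length 1.97 Å at the reactant end and C4-Br7 at 2.53 Å in the transition state. The guess of 2.40 Å for C4-Br7 was 0.13 Å too short.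

For O1 and C4, the computed geometries give an O1-C4 distance of 1.46 Å at the product end of the path and O1-C4 at 2.00 Å in the transition state. The forecast of 1.98 Å for O1-C4 turned out 0.02 Å too short. The potential was built to copy ωB97M-V with def2-TZVPD.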